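`[H]/[N:2]=[CH:9]/[CH:7](N)[C:4](N)(O)[OH:6]`

Which groups sit on the reacting atoms? C4 bears an amino group and two hydroxyl groups, one of them O6 with its hydrogen H6, and C4 is bonded to C7. C7 bears an amino group and one hydrogen. Its other neighbour, C9, bears one hydrogen and is doubly bonded to N2, the imine nitrogen, which bears one hydrogen of its own. The step as drawn is `[H]/[N:2]=[CH:9]/[CH:7](N)[C:4](N)(O)[OH:6]>>N[C:4](O)=[O:6].N/[CH:7]=[CH:9]/[NH2:2]`. The steps of its class are taken from two public data sets and computed anew: those in which the same pattern of bonds between the same elements forms, breaks and changes in order.

How many molecules leave the step? Two, from one reactant: carbamic acid and an alkene with an amino group on each of its two carbons.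

Which bonds are lost and which is new? Two bonds break and one forms. C4-C7 breaks, and that parts the chain between the two carbons that bear amino groups. O6-H6 breaks and N2-H6 forms: H6 goes from the oxygen O6 to the imine nitrogen N2, which now bears two hydrogens as an amino group.

Which bonds change their order? Three do. C4-O6 rises to a double bond, and C4 is now a carbonyl carbon that keeps its amino group and its other hydroxyl group. C9-C7 rises to a double bond, the new alkene, with one hydrogen and one amino group on each carbon. N2-C9 drops to a single bond.

How are the reacting atoms linked at the saddle point? They form a ring of six atoms: N2, C9, C7, C4, O6 and H6.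

The geometries come from B3LYP-D3(BJ)/def2-SVP; the barriers, electronic energies in the gas phase, count from the minimum at the reactant end of the path. From M06-2X/def2-TZVP to ωB97M-V/def2-TZVP this step's barrier goes from 27.1 kcal/mol to 27.1 kcal/mol: by 0.0 kcal/mol. That move has a median of +0.5 kcal/mol in its class (31 steps computed alike) and runs from -0.1 kcal/mol to +1.4 kcal/mol in eight of ten: this step lies inside that span. Between M06-2X/def2-TZVP and ωB97M-V/def2-TZVP the class's median move is small, +0.5 kcal/mol: on a next step of this class computed alike it is the allowance that counts: 0.9 kcal/mol around the barrier at M06-2X/def2-TZVP with the median added, as in eight of ten or more of these steps. For this step too the sum came within the allowance: 27.6 kcal/mol, 0.5 kcal/mol from its barrier at ωB97M-V/def2-TZVP; with nothing added the two barriers lie 0.0 kcal/mol apart; this step is itself among the 31 steps counted.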